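What stays the same on both sides of the step is the bonding: every atom keeps its partners, and start and end are drawn alike. Each shows a turn about the bond from carbon to nitrogen in an N-aryl amide. Look at each drawing first, then we will take up your question.

Begin with `c1(CN2CCCC2)c(O)c(CN2CCCC2)c[c:4](c1)[N:6]([C:5](=[O:3])[c:2]1ccccc1)[CH3:1]`, compound P: N6 carries the methyl carbon C1 and the ring carbon C4, while C5 carries O3 and a phenyl ring through C2. Energies and structures were computed with a neural network potential, OrbMol v2. The ring at C4 also bears a hydroxyl group opposite the nitrogen and a pair of pyrrolidinylmethyl arms. The side of O3 of compound P is held by C1 before the turn and by C4 after the turn. C5-N6 of compound P moves from 1.37 Å through 1.45 Å in the transition state to 1.38 Å. The group joined through C5-C2 of compound P turns as well, and N6-C4 of compound P turns as well on the way.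

Now take `c1(N2C[C@H]3[C@H](C3)C2)[c:9]([N:10]([C:11](c2c(F)cccc2Cl)=[O:7])[CH3:8])ccc(-c2n(C(C)C)nc(c2)NC(C)=O)c1`, compound Q: N10 carries the methyl carbon C8 and the ring carbon C9, while C11 carries O7 and a phenyl ring with fluorine on one flank and chlorine on the other. The ring at C9 holds a pyrrolidine fused to a cyclopropane on the neighbouring carbon, and opposite C9 it holds a pyrazole with an isopropyl group and an acetamido group. The side of O7 of compound Q is held by C8 before the turn and by C9 after the turn. C11-N10 of compound Q moves from 1.36 Å through 1.44 Å in the transition structure to 1.36 Å.

Finally there is `c12cc(-c3[nH]c4ncn[c:12]([NH:16][C:14](C)=[O:15])c4n3)ccc1cccc2`, compound R: N16 carries H16 and C12, a carbon of a purine with a naphthyl group on its imidazole ring, while C14 carries O15 and a methyl group. H16 and C12 of compound R trade places: H16 is on the side of O15 before the turn, C12 after the turn. C14-N16 of compound R moves from 1.39 Å through 1.46 Å in the transition state to 1.39 Å. A turn about N16-C12 of compound R comes with the motion. OrbMol v2 was built to copy ωB97M-V in def2-TZVPD.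

Your question, then: how do the barriers rank? Barriers count from the starting form, as gas-phase electronic energy. The computation shows a saddle point 13.9 kcal/mol above the start for compound P. A single starting conformer stands behind each barrier. The step of compound P ends 4.7 kcal/mol above its start. Next comes a barrier of 21.1 kcal/mol for compound Q, and counted from the start, the final form of compound Q is 3.2 kcal/mol higher. One way over the top was computed per molecule, and others may exist. The last entry is a climb of 8.9 kcal/mol to the saddle point for compound R. These molecules differ in more than the groups next to the axis. The step of compound R ends 1.2 kcal/mol above its start. From the lowest barrier to the highest the order is compound R, compound P, compound Q.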